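`C[Si](C)(C)[C@H:5]1[CH:9]=[CH:1][O:8]1>>C[Si](C)(C)/[CH:5]=[CH:9]/[CH:1]=[O:8]`

`Clc1ccccc1[C@@H:5]1[CH:9]=[CH:1][O:8]1>>Clc1ccccc1/[CH:5]=[CH:9]/[CH:1]=[O:8]`

As drawn, from left to right, either reaction is a four-electron ring opening of a 2H-oxete.

The single change between the two structures is the group on C5: a trimethylsilyl group, bonded through silicon, in the trimethylsilyl member, and a 2-chlorophenyl group, bonded through a ring carbon next to the chlorine-bearing carbon, in the 2-chlorophenyl member. Each reactant is a four-membered ring of one oxygen and three carbon atoms, with one carbon-carbon double bond. Within that ring, O8 is bonded to C1 and to C5, C9 is bonded to C1 and to C5, and the double bond is C1-C9. C5 is the saturated ring carbon, and it carries one hydrogen beside the changed group. In both reactions one bond breaks, O8-C5, and the ring opens; no new bond forms between atoms that were apart. O8-C1 rises to a double bond, C9-C5 rises to a double bond, and C1-C9 drops to a single bond. The changed group stands directly on a reacting atom: C5 is one end of the breaking bond. Each product is an open-chain aldehyde, with C1 as the carbonyl carbon and O8 as its oxygen; the C9-C5 double bond is drawn trans, and the changed group remains on C5 at the end of the chain.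

No lower barrier is named where the two lie within 1.0 kcal/mol; the barriers are given in electronic energy, in the gas phase; the two barriers have the same kind of zero: the reactant at its lowest located minimum; no structure is optimised anew for either level: the geometries are those of B3LYP-D3(BJ)/def2-SVP. At B3LYP-D3(BJ)/def2-SVP the barrier is 25.4 kcal/mol for the trimethylsilyl member and 18.5 kcal/mol for the 2-chlorophenyl member; between the two lies a gap of 6.9 kcal/mol, the 2-chlorophenyl member being the lower. At B3LYP-D3(BJ)/def2-TZVP, the trimethylsilyl member has a barrier of 23.0 kcal/mol and the 2-chlorophenyl member one of 16.0 kcal/mol; the gap is 7.0 kcal/mol, and the lower barrier is the 2-chlorophenyl member's. The barriers move by -2.4 kcal/mol for the trimethylsilyl member and by -2.5 kcal/mol for the 2-chlorophenyl member between B3LYP-D3(BJ)/def2-SVP and B3LYP-D3(BJ)/def2-TZVP: the gap (the 2-chlorophenyl member's barrier less the trimethylsilyl member's) goes from -6.9 kcal/mol to -7.0 kcal/mol and so moves by 0.1 kcal/mol. Among 368 counted pairs that 264 reactions of the class form, the sizes of the moves have these medians: 1.8 kcal/mol for a barrier, 0.3 kcal/mol for a gap; for eight of ten gaps the move is 0.6 kcal/mol or less; of the 296 pairs whose gap is called at B3LYP-D3(BJ)/def2-SVP, the order at B3LYP-D3(BJ)/def2-TZVP is the same in 291, the reverse in none and too close to call in 5; this pair is one of those counted. As for a further pair of this class, the gap at B3LYP-D3(BJ)/def2-TZVP is estimated as the gap at B3LYP-D3(BJ)/def2-SVP, plus or minus 0.6 kcal/mol in eight cases of ten; the barriers themselves move at least twice as far: 1.8 kcal/mol in the median against 0.3 kcal/mol; how true either level is lies outside these numbers. With 0.1 kcal/mol, the move of this pair's gap lies within the allowance of 0.6 kcal/mol; the 2-chlorophenyl member has the lower barrier at B3LYP-D3(BJ)/def2-SVP and at B3LYP-D3(BJ)/def2-TZVP alike: the order holds.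

How often such an estimate holds was counted on some computed cases of the class; for further cases it may hold less often.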